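How high is the barrier of this step, and how much does the number depend on the level of theory?

Start with the drawing: `COC(=O)O[C:4]1=[CH:8][CH2:3][S:6](=O)(=O)[C:9]1(C)C>>COC(=O)O[C:4]([CH:8]=[CH2:3])=[C:9](C)C.O=[S:6]=O`. On the left, S6 sits in a ring of five atoms and carries two oxygens. Its ring neighbours are C3, a methylene carbon, and C9, which holds two methyl groups. C9 is bonded to C4, and C4 bears the oxygen of the methyl carbonate group. C4 is double-bonded to C8, which carries one hydrogen and links to C3.

Now read across the arrow. C3-S6 and C9-S6 break, and sulfur dioxide stands on the right as a molecule of its own. C3-C8 rises to a double bond, C4-C9 rises to a double bond, and C8-C4 drops to a single bond. As drawn, from left to right, this step is a cheletropic loss of sulfur dioxide from a 3-sulfolene to a diene.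

Two questions are open. What barrier and what reaction energy does each level give? And by how much does each barrier differ from the one at the level of the geometry?

The saddle point and the minima on both sides were optimised at B3LYP-D3(BJ)/def2-SVP in gas phase, and every other level here is a single point on those geometries. Unless the sentence names something else, read every energy as electronic energy at B3LYP-D3(BJ)/def2-SVP in the gas phase and every barrier as measured from the reactant at its lowest located minimum. For this ring opening to sulfur dioxide and the open chain, the calculation gives a barrier of 20.8 kcal/mol above the reactant at its lowest located minimum, in electronic energy at B3LYP-D3(BJ)/def2-SVP in the gas phase. The first single point brings a barrier of 25.0 kcal/mol above the reactant at its lowest located minimum, in electronic energy at B3LYP-D3(BJ)/def2-TZVP//B3LYP-D3(BJ)/def2-SVP in the gas phase. Turning to another functional, we meet a barrier of 28.9 kcal/mol above the reactant at its lowest located minimum, in electronic energy at PBE0-D3(BJ)/def2-SVP//B3LYP-D3(BJ)/def2-SVP in the gas phase. Its partner with the other basis set yields a barrier of 33.2 kcal/mol above the reactant at its lowest located minimum, in electronic energy at PBE0-D3(BJ)/def2-TZVP//B3LYP-D3(BJ)/def2-SVP in the gas phase. The remaining single point has a barrier of 31.6 kcal/mol above the reactant at its lowest located minimum, in electronic energy at M06-2X/6-31G(d)//B3LYP-D3(BJ)/def2-SVP in the gas phase.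

What about the two sides of the arrow? The levels keep their order. We open with a reaction energy of 9.1 kcal/mol between the separate, relaxed molecules of the two sides, in electronic energy at B3LYP-D3(BJ)/def2-SVP in the gas phase. Next stands a reaction energy of 11.1 kcal/mol between the separate, relaxed molecules of the two sides, in electronic energy at B3LYP-D3(BJ)/def2-TZVP//B3LYP-D3(BJ)/def2-SVP in the gas phase. Then come a reaction energy of 20.3 kcal/mol between the separate, relaxed molecules of the two sides, in electronic energy at PBE0-D3(BJ)/def2-SVP//B3LYP-D3(BJ)/def2-SVP in the gas phase and a reaction energy of 22.9 kcal/mol between the separate, relaxed molecules of the two sides, in electronic energy at PBE0-D3(BJ)/def2-TZVP//B3LYP-D3(BJ)/def2-SVP in the gas phase. The closing entry is a reaction energy of 16.2 kcal/mol between the separate, relaxed molecules of the two sides, in electronic energy at M06-2X/6-31G(d)//B3LYP-D3(BJ)/def2-SVP in the gas phase.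

That leaves the second question, with the levels again in the same order. For the first single point, set against B3LYP-D3(BJ)/def2-SVP, B3LYP-D3(BJ)/def2-TZVP//B3LYP-D3(BJ)/def2-SVP raises the barrier, counted from the reactant at its lowest located minimum, by 4.2 kcal/mol; both barriers are in electronic energy in the gas phase. For the next one, set against B3LYP-D3(BJ)/def2-SVP, PBE0-D3(BJ)/def2-SVP//B3LYP-D3(BJ)/def2-SVP raises the barrier, counted from the reactant at its lowest located minimum, by 8.1 kcal/mol; both barriers are in electronic energy in the gas phase. For its partner, set against B3LYP-D3(BJ)/def2-SVP, PBE0-D3(BJ)/def2-TZVP//B3LYP-D3(BJ)/def2-SVP raises the barrier, counted from the reactant at its lowest located minimum, by 12.4 kcal/mol; both barriers are in electronic energy in the gas phase. And for the remaining single point, set against B3LYP-D3(BJ)/def2-SVP, M06-2X/6-31G(d)//B3LYP-D3(BJ)/def2-SVP raises the barrier, counted from the reactant at its lowest located minimum, by 10.8 kcal/mol; both barriers are in electronic energy in the gas phase.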